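The bonds to be broken in `CCOc1cccc(-[c:7]2[n:2][s:6][c:1](=O)[o:3]2)c1>>CCOc1cccc([C:7]#[N+:2][S-:6])c1.O=[C:1]=[O:3]` are C7-O3 and S6-C1. As drawn, from left to right, this step is a loss of carbon dioxide from a 1,3,4-oxathiazol-2-one to a nitrile sulfide. The reactant `CCOc1cccc(-[c:7]2[n:2][s:6][c:1](=O)[o:3]2)c1` is one neutral molecule whose five-membered ring holds two carbons, a nitrogen, a sulfur and an oxygen. C1 is a carbonyl carbon: an oxygen outside the ring is double-bonded to it, and its two ring bonds run to S6 and O3. C7 carries the aryl group, a benzene ring with an ethoxy group meta to C7. Neither N2 nor S6 carries a substituent. Breaking C7-O3 parts O3 from the aryl-bearing carbon, and breaking S6-C1 parts the sulfur from the carbonyl carbon. The ring is then open, and its atoms divide between two molecules. One product, `O=[C:1]=[O:3]`, is carbon dioxide, made up of C1, O3 and the carbonyl oxygen; C1-O3 rises to a double bond, and O3, a ring oxygen on the reactant side, is a terminal oxygen here. The other product, `CCOc1cccc([C:7]#[N+:2][S-:6])c1`, is the nitrile sulfide, an open chain of C7, N2 and S6 with the aryl group on C7 and S6 as its terminal atom. C7-N2 is drawn there as a triple bond. N2 bears a formal positive charge and S6 a formal negative charge, and the molecule as a whole is neutral. No pair of atoms apart in the reactant is joined on the product side. A single level serves throughout, B3LYP-D3(BJ)/def2-SVP in the gas phase, for geometries and harmonic frequencies too; for both reaction energies the reactant side's energy is taken off the product side's: a difference between the separate, relaxed molecules of the two sides; throughout this class one molecule becomes two; free energies are for ideal gases at 298.15 K, each species at 1 atm. For this step the calculation gives a reaction energy of 14.0 kcal/mol in electronic energy and of -0.3 kcal/mol in free energy: its correction is -14.3 kcal/mol. By itself the entropy term is -12.9 kcal/mol: each of the two products has translation and rotation of its own, where the one reactant had a single share; the rest of the correction, -1.4 kcal/mol, is zero-point energy and thermal enthalpy. Whatever the class, over 8,144 computed steps in which one molecule becomes two, the largest with 24 non-hydrogen atoms, the median of the corrections is -15.1 kcal/mol and four in five fall between -17.1 kcal/mol and -13.3 kcal/mol; a step of an unknown class can go by this: take 15.1 kcal/mol off its electronic reaction energy, give or take 2.0 kcal/mol. That margin comes from the steps counted, most of which lose a small molecule, and does not hold for every class: many steps that split a molecule take off about 18 kcal/mol. In this one class 261 steps are counted: median correction -14.0 kcal/mol, four fifths of them between -14.4 kcal/mol and -13.8 kcal/mol; this step lies inside that range. The class's rule gives a further step's reaction energy in free energy as its electronic reaction energy less 14.0 kcal/mol, give or take 0.4 kcal/mol, as far as that range reaches from the median; a margin here is on the correction alone, not on the reaction energy's own accuracy. For this step the coarser estimate is -1.1 kcal/mol, the computed value -0.3 kcal/mol: 0.8 kcal/mol away, inside the coarser rule's margin of 2.0 kcal/mol. With the class's median instead, 14.0 kcal/mol less 14.0 kcal/mol makes 0.0 kcal/mol, 0.3 kcal/mol away from the computed -0.3 kcal/mol, inside the class's margin of 0.4 kcal/mol; the nearer estimate is the class's. On the same geometries ωB97M-V/def2-TZVP gives this step an electronic reaction energy of +20.9 kcal/mol. In free energy that makes +6.6 kcal/mol, so the sign there depends on the level.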